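Can you take me through these two reactions, beginning with what the drawings show?

`N[O:7][CH3:3]` and `C/[CH:6]=[CH:8]\C` are the starting structures of the first reaction. `[O:14]=[CH2:13]` and `C[N:9]1[CH2:1][CH:2]1C` are the starting structures of the second reaction. Let us read them patiently, atom by atom, and keep each drawing to itself for now.

Take the structure with the oxygen. O7 has two neighbours: the methyl carbon C3 on one side and an amino group on the other. The nitrogen of that amino group carries two hydrogens and bears no label. The other structure is a butene. Its double bond joins C6 and C8, each of these carbons carries one hydrogen and one methyl group, and the two methyl groups are drawn cis across the double bond.

`C[CH:6]([C@@H:8](C)[O:7]N)[CH3:3]` is the end of the first reaction. Go through it atom by atom and hold it against the start. C3-C6 forms, and O7-C8 forms. C3-O7 breaks. C8-C6 drops to a single bond. Read as one picture, the methyl carbon and the oxygen with its amino group have each gone to one end of the double bond, and the link that held them to each other is gone. C6 now carries C3, its old methyl group, C8 and one hydrogen, which makes it a branching point with two methyl groups on it. C8 carries its old methyl group, O7, C6 and one hydrogen: four different neighbours, and the drawing fixes their arrangement as a stereocentre. The amino group stays on O7 throughout. The reacting atoms C3, O7, C8 and C6 form a ring of four atoms at the transition state.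

Now the other drawing. Formaldehyde is the structure with C13 and O14: a double bond between them, and two hydrogens on C13. Its companion is an aziridine, a three-membered ring of N9, C1 and C2. N9 carries a methyl group outside the ring, C2 carries a methyl group and one hydrogen, and C1 carries two hydrogens, one of them named H1.

`C[N:9]([O:14][CH3:13])/[CH:1]=[CH:2]\C` is the end of the second reaction. Here C13-H1 forms, and N9-O14 forms. C1-H1 breaks, and N9-C2 breaks. C1-C2 rises to a double bond, and C13-O14 drops to a single bond. The three-membered ring is open at the end. N9 still carries its methyl group and C1, and it now carries O14 where C2 stood. C13 ends as a methyl group on O14, with the former H1 as its third hydrogen. C2 keeps its methyl group, and the new double bond is drawn cis, with that methyl group and N9 on the same side. The reacting atoms H1, C13, O14, N9, C2 and C1 form a ring of six atoms at the transition state.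

Lay the two drawings next to each other. In each reaction two bonds form. One bond breaks in the first reaction, and two break in the second. Each reaction turns a double bond into a single bond: between two carbons in the first, between carbon and oxygen in the second. A new double bond appears in the second reaction alone, and that reaction alone starts from a ring. Each product holds a nitrogen-oxygen bond, untouched in the first reaction and new in the second. The ring at the transition state has four atoms in the first reaction and six in the second. In the second reaction H1 travels from C1 to C13. Looking at the two drawings side by side, in the second reaction a hydrogen is among the atoms whose bonds form or break, in the first reaction none is; both start from two molecules and end as one; the two are paired because their electronic barriers lie within 5.0 kcal/mol, their heavy atoms within three, they share no molecule and are not of one class.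

Every structure in both drawings is neutral as drawn.

Each barrier is counted from the separated molecules; all stand at ωB97M-V/def2-TZVP on geometries from B3LYP-D3(BJ)/def2-SVP in the gas phase. Temperature 298.15 K; zero-point and thermal terms from a frequency calculation at B3LYP-D3(BJ)/def2-SVP.

From electronic energy to free energy, the first reaction's barrier in kcal/mol reads 76.8 (electronic energy), 76.0 (zero-point energy added), 75.4 (enthalpy), 87.8 (free energy, harmonic, 1 atm), 86.1 (free energy, low modes after Grimme, 1 M).

The second reaction's barrier in kcal/mol: electronic energy 78.2; with zero-point energy 76.3; enthalpy 75.7; free energy (harmonic, 1 atm) 86.7; free energy (low modes after Grimme, 1 M) 84.9.

At 298.15 K a move of the standard state from 1 atm to 1 M takes 1.9 kcal/mol (RT ln 24.46) off both free-energy barriers: two molecules become one saddle point in each reaction. What is left of the last step once the standard state is set aside, +0.2 in the first reaction and +0.1 kcal/mol in the second, is the low modes' treatment after Grimme.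

In electronic energy the second reaction's barrier is the higher by 1.4 kcal/mol; in free energy (low modes after Grimme, 1 M) the first reaction's is, by 1.2 kcal/mol: the order has turned round. Step by step, the first reaction's barrier less the second's changes by +1.1 with zero-point energy, by 0.0 on the way to enthalpy, by +1.4 on the way to free energy and by +0.1 kcal/mol in the last step; a plus raises the first reaction's barrier against the second's. No other step moves the gap as far as the step to free energy does; in 42 of every 100 pairs of this kind (a hydrogen at the changing bonds in one reaction alone; both from two molecules to one) chosen as this one is, computed alike, in which one step leads at all, the same step leads. Going from enthalpy to free energy (harmonic, 1 atm) moves the first reaction's barrier by +12.4 and the second reaction's by +11.0 kcal/mol: the first reaction's step is the higher by 1.4 kcal/mol. Of the first reaction's step of +12.4 kcal/mol from enthalpy to free energy (harmonic, 1 atm), translation gives +10.7, rotation +5.0, the vibrations -3.3 kcal/mol. Of the second reaction's step of +11.0 kcal/mol from enthalpy to free energy (harmonic, 1 atm), translation gives +10.5, rotation +4.0, the vibrations -3.5 kcal/mol. 1.2 kcal/mol of what lies between the two steps comes from the motion of whole molecules (translation and rotation); in the vibrations the two steps differ by 0.5 kcal/mol or less; in 82 of 100 pairs of this kind in which this step leads the larger of the two differences comes from the motion of whole molecules. The zero-point step is the lower where a hydrogen is among the atoms whose bonds form or break, as in 67 of 100 pairs of this kind; here every pair of the kind is counted, whichever step leads, and only the two zero-point steps are compared.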